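Start with what sits around the reacting atoms in `C=[C:3]=[C:1]([OH:2])[C:7]1(C)CO1`. C1 is one end of an allene. It carries the hydroxyl oxygen O2 and the ring carbon C7. C7 is part of a three-membered ring with an oxygen and a methylene group, and it also bears a methyl group. C3 is the middle carbon of the allene, with a plain methylene end on its other side. In the product `[H]/[O+:2]=[C-:1]/[C:3](=C)[C:7]1(C)CO1` the same ring carbon hangs on C3. C1 is left with two neighbours, O2 and C3, and is drawn with a negative charge next to a positively charged oxygen. Reading one drawing against the other, C7-C3 forms and C7-C1 breaks, so C7 steps from one allene carbon to its neighbour. The small ring with its oxygen is drawn the same on both sides.

What would one make of this from the drawings alone? The forecaster reasoned that the product is a carbene whose bare carbon is helped by the lone pair of the hydroxyl oxygen. It thought that the reverse shift, from carbene to allene, would cost almost nothing. The forecaster concluded that the forward barrier should be close to the whole energy of reaction, and it expected the oxygen-containing ring to take no direct part. The forecaster inferred that the transition state would be late and would look like the carbene. It expected C7-C1 to stretch before C7-C3 has closed. The forecaster pictured C7 bridging both carbons in one continuous stage.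

Now to the calculated path, with two conventions up front: what follows is electronic energy at B3LYP-D3(BJ)/def2-SVP in the gas phase wherever nothing else is named, with each barrier counted from the minimum at the reactant end of the path, and bond orders are Wiberg bond orders in the IAO basis.

The thing to watch is the triangle of C7, C1 and C3, starting from the reactant side. 2% into the stretch of the path in which the bonds change, the electronic energy at B3LYP-D3(BJ)/def2-SVP in the gas phase stands at 25.0 kcal/mol above the minimum at the reactant end of the path; C7-C3 is 2.22 Å long (bond order 0.04), C7-C1 is 1.57 Å long (0.89).

Where on this stretch does the top of the hill sit? In the calculation, the transition state comes at 49% of the stretch of the path in which the bonds change. On its position, the blind forecast that the transition state would be late does not hold: judged by how far the bond changes have come, the transition state is central.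

How high is that top? The path's own level yields a barrier in electronic energy above the minimum at the reactant end of the path at B3LYP-D3(BJ)/def2-SVP in the gas phase that comes to 65.5 kcal/mol. A second energy on the same geometry shows a barrier in electronic energy above the minimum at the reactant end of the path at ωB97M-V/def2-TZVP//B3LYP-D3(BJ)/def2-SVP in the gas phase that comes to 65.1 kcal/mol. The blind forecast of 52.0 kcal/mol for the barrier in electronic energy above the minimum at the reactant end of the path at B3LYP-D3(BJ)/def2-SVP in the gas phase lies 13.5 kcal/mol under the calculated value.

Next, look at the same triangle close to the product side, where C7 has gone over to its new partner. 96% into the stretch of the path in which the bonds change, the electronic energy at B3LYP-D3(BJ)/def2-SVP in the gas phase stands at 38.0 kcal/mol above the minimum at the reactant end of the path; C7-C3 is 1.53 Å long (bond order 0.90), C7-C1 is 2.25 Å long (0.07). At this level, then, the reverse shift costs more than the forecaster expected, and the forward barrier lies further above the energy of reaction than was forecast.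

Two questions remain about how the two bonds at C7 share the work. For the new bond, C7-C3 reaches half of its change at 51% of the stretch of the path in which the bonds change, and for the old one, C7-C1 reaches half of its change at 44% of that stretch. As to the sequence, the blind forecast that C7-C1 would change before C7-C3 along the path has the numbers leaning in its favour: they put C7-C1 ahead, though not by enough on every measure for a firm call. Regarding the number of stages: the forecast that the path would run in one stage holds: along the path the bonds change in one stage.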